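What could the forecaster see, and what was hidden? It had the two drawn structures, the reactant `C=[C:1]([NH:2]C)[CH2:7]OC` and the product `C=[C:1]([NH2+:2]C)[CH-:7]OC`, the list of changing bonds, and the method to be used. It had no energy, no distance and no bond order from any calculation.

What do the drawings say by themselves? H7 starts on C7, the carbon that also carries the methoxy group. It ends on N2, the nitrogen that carries a methyl group. C7-H7 breaks and N2-H7 forms. C7 and N2 are both bonded to C1, so the hydrogen crosses between two atoms that share a neighbour, and the reacting atoms C7, C1, N2 and H7 close a ring of four. In the product the nitrogen is drawn with a positive formal charge and C7 with a negative one, while the reactant carries no formal charges at all.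

How high would the climb be? The forecaster reasoned that a transfer through a ring of four atoms would force the hydrogen onto a bent route. It expected this to cost a great deal of energy. The forecaster argued further that separating charge with no surrounding medium should place the product high above the neutral starting compound. From both arguments it expected a very high barrier.

Where on the path should the saddle point lie? The forecaster reasoned that a step ending so high in energy would have a late transition state. It expected the hydrogen to be largely handed over there. The new bond to nitrogen should then be only somewhat stretched beyond its usual length, and the old bond to carbon should be well extended.

What geometry does the calculation find? C7-H7 is the bond to be given up, with C7-H7 measuring 1.10 Å at the reactant end of the path. The bond to be made ends with N2-H7 measuring 1.04 Å at the product end of the path. Between these ends, the saddle point shows 1.22 Å for N2-H7 and 1.64 Å for C7-H7 at the transition state.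

How far have the bonds changed at that point? A convention is needed for the answer: by bond order is meant the Wiberg bond order in the IAO basis, by charge the IAO charge, at B3LYP-D3(BJ)/def2-SVP. The calculation gives an N2-H7 bond order of 0.53 at the transition state and a C7-H7 bond order of 0.30. Expressed as progress, on average the two forming and breaking bonds stand at 67% of their change in bond order. As for the course of the transfer, along the path C7-H7 and N2-H7 change together, and along the path the bonds change in one stage.

Does the skeleton take part? The calculation gives a C7-C1 bond order of 1.15 at the transition state and an N2-C1 bond order of 0.90.

Where does the charge go? On the carbon that gives up the hydrogen the calculation finds a charge of -0.04 e on C7 at the reactant end of the path, and then a charge of -0.27 e on C7 at the transition state. The travelling hydrogen itself carries a charge of 0.26 e on H7.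

Now the energies can be put. Throughout, energies are given in electronic energy at M06-2X/def2-TZVP//B3LYP-D3(BJ)/def2-SVP in the gas phase, unless something else is named, and a barrier is counted from the minimum at the reactant end of the path. The calculation places the product end by a reaction energy of 59.0 kcal/mol in electronic energy between the minima at the two ends of the path at M06-2X/def2-TZVP//B3LYP-D3(BJ)/def2-SVP in the gas phase. For the climb to the saddle point, on this one geometry the barrier in electronic energy above the minimum at the reactant end of the path in the gas phase comes to 74.9 kcal/mol at B3LYP-D3(BJ)/def2-SVP, 75.6 kcal/mol at ωB97M-V/def2-TZVP and 76.2 kcal/mol at M06-2X/def2-TZVP.

What became of the guesses, one at a time? On the height of the climb: the blind forecast of 62.0 kcal/mol for the barrier in electronic energy above the minimum at the reactant end of the path at M06-2X/def2-TZVP//B3LYP-D3(BJ)/def2-SVP in the gas phase came out 14.2 kcal/mol too low. On the place of the saddle point along the path: the blind forecast that the transition state would be late holds: the saddle point is late. On the bond being made: the blind forecast of 1.25 Å for N2-H7 at the transition state came out 0.03 Å too long, which counts as a hit. On the bond being given up: the forecast of 1.50 Å for C7-H7 came out 0.14 Å too short, which counts as a hit.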